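Here is the step as drawn: `C1[C@H]2[C@H]3C(C)(C[C@]2([C:8](C1=O)=[CH2:7])[C@H](CC3)C(OC)=O)C.C1CCCC[CH:5]1>>[C@@H]1(CC[C@@H]2C(C)(C)C[C@]13[C:8]([CH2:7][CH:5]1CCCCC1)C(=O)C[C@H]32)C(OC)=O`. C7 is a methylene end that carries only hydrogens, and it has a double bond to C8. C8 carries a carbonyl group on one side and, on the other, a ring carbon with no hydrogen on it. The ester group stands on a neighbour of that ring carbon. The cyclohexyl radical is a ring of six carbons. Its radical carbon, C5, carries one hydrogen and has two ring methylene groups as neighbours.

One bond forms, C7-C5. No bond breaks as drawn, and C7-C8 becomes single. In the product the unpaired electron sits on C8, next to the carbonyl group. What happens here is an attack of a carbon radical on the methylene carbon of an alkene that bears a carbonyl group.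

How close are C5 and C7 in the transition state, and how long is the double bond there? The computation shows C7-C5 at 2.41 Å at the transition state, beside C7-C8 measuring 1.34 Å at the transition state. For the double bond, the optimised structures on either side give C7-C8 measuring 1.33 Å at the path's start and C7-C8 at 1.48 Å at the path's product end. The new bond shows C7-C5 at 1.55 Å at the product end of the path.

How high is the climb, and where does the step finish? For the energies, the measure is gas-phase electronic energy, from the complex of the two partners. The neural network potential OrbMol v2 yielded both geometries and energies. The addition of the cyclohexyl radical to the substrate faces a barrier of 4.4 kcal/mol. On the product side, the computation shows a -32.5 kcal/mol reaction energy between the two end minima. Just one starting arrangement and conformer of the partners was followed. The potential was built to copy ωB97M-V/def2-TZVPD.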